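I have one step in front of me: `[H]/N=[C:2]1\O[C:6]1(C)/[CH:7]=[N:1]/N>>[H]/N=[c:2]1\o[c:6](C)[cH:7][n:1]1N`.

The forecaster pictured a ring expansion from three ring atoms to five. I read the drawing before going further. The reactant has a three-membered ring of C2, C6 and the oxygen. C2 carries the exocyclic imine group. C6 carries the methyl group and the side chain. That chain runs through C7 to N1, and N1 bears an amino group. The product has a five-membered ring of N1, C2, the oxygen, C6 and C7. So N1-C2 forms and C2-C6 breaks. The oxygen stays on both carbons. The imine group stays on C2, the amino group stays on N1, and the methyl group stays on C6. C7 keeps its hydrogen. Two more bonds, N1-C7 and C6-C7, end up in the ring, and I will ask about them when I reach the bond orders.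

Now I follow the reasoning made from the structures alone. The forecaster reasoned that C2-C6 would be weak in so small a ring, and mistakenly took it to be stretched, though a carbon-carbon bond in such a ring is strained but short. It reasoned that N1 would act as a tethered nucleophile close to C2. The forecaster thought the amino group would enhance that nucleophilic character. It expected one concerted event in which C2-C6 would stretch appreciably before N1 closed in. The forecaster judged that a conjugated five-membered ring would put the product far below the reactant. Such a driving force should argue against a late transition state, and the forecaster concluded that the transition state would be central. The forecaster thought the breaking bond should come out somewhat shorter than the forming bond at that point. It reasoned that the barrier would stay below that of a plain carbon-carbon cleavage. It expected some cost from twisting the side arm as well.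

Now I turn to the calculation. I take the breaking bond and start at the reactant end with C2-C6 measuring 1.45 Å at the reactant end of the path. At the transition state I find C2-C6 measuring 1.82 Å at the transition state. The forecast of 1.98 Å for C2-C6 is 0.16 Å longer than the calculated value.

Then the bond that closes. At the transition state the computed structure has N1-C2 measuring 2.05 Å. The forecast of 2.15 Å for N1-C2 is 0.10 Å longer than the calculated value and counts as a hit. At the product end I read N1-C2 measuring 1.38 Å at the product end of the path.

How high is the step? Barriers are counted from the minimum at the reactant end of the path; unless something else is named they are given in electronic energy, in the gas phase, at ωB97M-V/def2-TZVP//B3LYP-D3(BJ)/def2-SVP. I commit to the height now: the step has a 50.8 kcal/mol barrier in electronic energy above the minimum at the reactant end of the path at ωB97M-V/def2-TZVP//B3LYP-D3(BJ)/def2-SVP in the gas phase. The blind forecast of 28.0 kcal/mol for the barrier in electronic energy above the minimum at the reactant end of the path at ωB97M-V/def2-TZVP//B3LYP-D3(BJ)/def2-SVP in the gas phase lies 22.8 kcal/mol under the calculated value.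

Where does the path end in energy? The step comes with a reaction energy in electronic energy between the minima at the two ends of the path at ωB97M-V/def2-TZVP//B3LYP-D3(BJ)/def2-SVP in the gas phase that comes to -34.1 kcal/mol. As for its course, the path has a single stage.

Next I look inside the structure at the top of the climb. The bond orders are of Wiberg's kind, in the IAO basis and the charges are IAO charges, at B3LYP-D3(BJ)/def2-SVP. I go through the charges atom by atom. The ring carbon with the methyl group shows a charge of 0.17 e on C6 at the reactant end of the path and a charge of 0.09 e on C6 at the transition state. The ring carbon with the imine group shows a charge of 0.36 e on C2 at the reactant end of the path and a charge of 0.37 e on C2 at the transition state. The side-chain nitrogen shows a charge of -0.11 e on N1 at the reactant end of the path and a charge of -0.14 e on N1 at the transition state.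

Then the bonds. The pair that forms and breaks shows a bond order of 0.35 for N1-C2 and a bond order of 0.45 for C2-C6. The pair along the chain shows a bond order of 1.52 for N1-C7 and a bond order of 1.31 for C6-C7.

How far has each bond come? N1-C2 stands at 31% of its change in bond order. C2-C6 stands at 54% of its change in bond order. At the transition state, N1-C2 is less advanced than C2-C6. On average the two forming and breaking bonds stand at 42% of their change in bond order at the transition state. The blind forecast that the transition state would be central holds: this is a central transition state.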